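Start with the frontier orbitals of the two molecules in `C[C:6](C)=[O+:1][O-:3].Clc1cccc(C[SH:9])c1>>C[C:6](C)([O:1][OH:3])[S:9]Cc1cccc(Cl)c1`, and with which is which: partner A is `C[C:6](C)=[O+:1][O-:3]`, which bears O1, O3 and C6, and partner B is `[SH:9]Cc1cccc(Cl)c1`, which bears H9 and S9. Partner A has the HOMO of partner A at -6.0 eV at B3LYP-D3(BJ)/def2-SVP and the LUMO of partner A at -1.6 eV at B3LYP-D3(BJ)/def2-SVP. Partner B has the HOMO of partner B at -6.5 eV at B3LYP-D3(BJ)/def2-SVP and the LUMO of partner B at -0.9 eV at B3LYP-D3(BJ)/def2-SVP. Which filled orbital lies closer to the empty orbital of the other molecule? The gap from the HOMO of partner A to the LUMO of partner B at B3LYP-D3(BJ)/def2-SVP, 5.2 eV, is larger than the gap from the HOMO of partner B to the LUMO of partner A at B3LYP-D3(BJ)/def2-SVP, 4.9 eV. Whether electrons actually move that way remains to be asked.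

The step drawn here, read from left to right, is an addition of the S-H bond of a single thiol molecule across a carbonyl oxide, computed in the gas phase.

What do the structures demand? On partner A, C6 carries two methyl groups and a double bond to O1. O1 bears the formal positive charge and is joined to O3, which bears the formal negative charge. On partner B, S9 carries H9 and a methylene group leading to a chlorinated benzene ring. In the drawn product, C6-S9 forms, O3-H9 forms, S9-H9 breaks, and C6-O1 drops to a single bond. Is this one event, or does something stand between the two ends?

The geometry of the saddle point has to be known next. The optimised structure has 2.77 Å for C6-S9 and 1.38 Å for O3-H9 and 1.53 Å for S9-H9 at the transition state. For comparison, the ends of the path have S9-H9 measuring 1.37 Å at the reactant end of the path, O3-H9 measuring 0.98 Å at the product end of the path and C6-S9 measuring 1.88 Å.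

By bond order is meant the Wiberg bond order in the IAO basis, by charge the IAO charge, at B3LYP-D3(BJ)/def2-SVP. How far has each bond come on that measure? For the new carbon-sulfur bond, C6-S9 has made 22% of its change in bond order at the transition state. O3-H9 has made 33% of its change in bond order, and S9-H9 has made 30% of its change in bond order. What of the two bonds to H9? O3-H9 and S9-H9 are about equally far along at the transition state, and along the path O3-H9 and S9-H9 change together. The path runs in one stage. Where between the ends does the saddle point lie? The three forming and breaking bonds have made 29% of their change in bond order on average at the transition state, and the transition state is early.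

Now the orbital question can be put to the charges: which partner gives electrons? Partner A has given up 0.07 e of charge at the transition state, and partner B has taken up 0.07 e of charge at the transition state. The atoms can be checked as well: sulfur carries -0.12 e on S9 at the reactant end of the path and -0.20 e on S9 at the transition state.

Energies come next. Unless something else is named, barriers are counted from the complex of the two partners and given in electronic energy, in the gas phase, at ωB97M-V/def2-TZVP//B3LYP-D3(BJ)/def2-SVP. What does it cost to bend each partner into shape? For partner A the calculation has an electronic distortion energy of partner A of 9.1 kcal/mol at B3LYP-D3(BJ)/def2-SVP in the gas phase. Partner B requires an electronic distortion energy of partner B of 8.1 kcal/mol at B3LYP-D3(BJ)/def2-SVP in the gas phase. Against these stands an electronic interaction energy of -28.3 kcal/mol between the two distorted partners at the transition state at B3LYP-D3(BJ)/def2-SVP in the gas phase.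

How high is the step itself? The computed answer is a barrier of 6.1 kcal/mol above the complex of the two partners, in electronic energy at ωB97M-V/def2-TZVP//B3LYP-D3(BJ)/def2-SVP in the gas phase. And where does the step end? The calculation closes the path with a reaction energy that comes to -31.6 kcal/mol between the minima at the two ends of the path, in electronic energy at ωB97M-V/def2-TZVP//B3LYP-D3(BJ)/def2-SVP in the gas phase.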